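How high is the barrier for `C(/C=C/c1c[n:4]c2c(c1)cc(c(c2)OC)OC)(=O)c1c(Cl)cc(cc1)Cl.C[CH2:5][Br:3]>>Clc1c(C(/C=C/c2cc3cc(OC)c(cc3[n+:4](c2)[CH2:5]C)OC)=O)ccc(Cl)c1.[Br-:3]`, and how long are the two changing bonds at the saddle point?

The forecaster's first thought on seeing these structures was that the lone pair of N4 would attack C5 from the back while bromide left. The drawing shows an SN2 attack on an alkyl halide by a pyridine-type nitrogen. Two bonds change: N4-C5 forms and C5-Br3 breaks. On the left both partners are neutral; on the right stand a cation with its positive charge on N4 and a bromide anion.

Let us follow the forecaster's reasoning patiently. The forecaster reasoned that two neutral partners would become an ion pair. It assumed that only the attraction within that pair would pay for the separation of charge. The forecaster expected a peri hydrogen of the fused benzo ring to hinder approach to N4 more than in a simple pyridine. It expected the methyl group on C5 to add a cost compared with a methyl halide. The enone should slightly lower the nucleophilicity of N4. The two methoxy groups should donate into the ring system, and the conjugated framework should help to spread the growing positive charge. The forecaster judged that these electronic effects would roughly cancel. The forecaster expected bromide to keep the barrier from reaching the values seen with chlorides. The forecaster concluded that the ethyl group and the peri hydrogen should push the barrier modestly above that of a pyridine with a methyl halide. It expected C5-Br3 to be well stretched at the transition state. It expected N4-C5 there to be substantially developed and to remain longer than in the product.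

Now to the numbers. OrbMol v2 (a neural network potential) supplied both energies and geometries. For the energies, gas-phase electronic energy is meant, counted from the complex of both partners, where nothing else is named. For this step the calculation yields a barrier that comes to 33.8 kcal/mol. The blind guess of 27.0 kcal/mol for the barrier lies 6.8 kcal/mol under the calculated value. A single starting conformer underlies the barrier.

Next, the geometry of the saddle point. GFN2-xTB supplied both the charges and the Wiberg bond orders. The atoms N4, C5 and Br3 enclose an angle N4-C5-Br3 of 164° at the saddle. The two changing bonds show an N4-C5 bond order of 0.41 at the transition state and a C5-Br3 bond order of 0.46.

Now the bromine side. In the bromoethane one finds a C5-Br3 length of 1.96 Å at the start of the path. The optimised saddle point has C5-Br3 of length 2.54 Å at the saddle point. The forecast of 2.50 Å for C5-Br3 is 0.04 Å shorter than the calculated value.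

Last comes the nitrogen side. The product shows N4-C5 measuring 1.49 Å in the path's last minimum. The transition state has N4-C5 of length 1.94 Å at the transition state. The guess of 2.05 Å for N4-C5 is 0.11 Å longer than the calculated value. The potential was built to copy ωB97M-V with def2-TZVPD.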